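The question: how high is the barrier when these two ketenes join, and what do the changing bonds look like at the transition state?

The forecaster's first thought on seeing the structures was that each ketene should react with its terminal carbon as the nucleophilic end and its central carbon as the electrophilic end. As drawn, from left to right, this step is a [2+2] cycloaddition of two ketenes to a cyclobutane-1,3-dione. Partner A is `O=[C:5]=[CH:8]F`, which bears C5 and C8, and partner B is `O=[C:9]=[CH:4]Br`, which bears C4 and C9. As drawn, C8 bears the fluorine and C4 bears the bromine, while C5 and C9 are the carbonyl carbons. C8-C9 and C5-C4 are the two bonds that form, and they close a four-membered ring in which C5 and C9 stand opposite each other.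

The forecaster reasoned that the two bonds would not form synchronously. The terminal carbon of one ketene should attack the central carbon of the other first, and the second bond would close later as the ring completed. It pictured a zwitterion-like arrangement on the way to the ring. The forecaster reasoned that fluorine would keep C8 small and available. It reasoned that bromine would make C9 the better electrophile. The forecaster expected C8-C9 to lead at the length of a well-formed but stretched bond, and it expected C5-C4 to lag at the distance of a weak trailing interaction.

For the height of the barrier, the forecaster assumed that the approach would demand a twisted, orthogonal geometry. Both partners would lose the stabilization of their cumulated bonds, and that loss should make the climb costly. It reasoned that polarization of both ketenes by the halogens would offset part of that cost. The forecaster pictured one bond largely made and the other not, and it concluded that the transition state would sit centrally between reactants and product.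

The geometry comes first. The optimised saddle point has a C8-C9 distance of 1.93 Å at the transition state. The forecast of 1.85 Å for C8-C9 was 0.08 Å too short, which counts as a hit. The same structure has a C5-C4 distance of 2.87 Å. The forecast of 2.45 Å for C5-C4 was 0.42 Å too short. For scale, the closed ring has a C8-C9 distance of 1.55 Å at the product end of the path and a C5-C4 distance of 1.55 Å.

How far have the bonds come? Bond orders are Wiberg bond orders in the IAO basis and charges are IAO charges, at B3LYP-D3(BJ)/def2-SVP. The saddle point carries a bond order of 0.42 for C8-C9 at the transition state and a bond order of 0.09 for C5-C4. Beside them stand a bond order of 1.31 for C8-C5 and a bond order of 1.52 for C4-C9. C8-C9 stands at 46% of its change in bond order, and C5-C4 stands at 10% of its change in bond order. The two forming bonds have made 28% of their change in bond order on average. The blind forecast that the transition state would be central does not hold: the saddle point is early. The path has a single stage, and along the path C8-C9 changes before C5-C4.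

Charge moves between the molecules on the way up. Partner A has given up 0.28 e of charge at the transition state, and partner B has taken up 0.28 e of charge at the transition state. The path runs from -0.07 e on C8 at the reactant end of the path to 0.03 e on C8 at the transition state. It also runs from 0.43 e on C9 at the reactant end of the path to 0.33 e on C9 at the transition state. On the frontier orbitals, the gap from the HOMO of partner A to the LUMO of partner B at B3LYP-D3(BJ)/def2-SVP, 4.3 eV, and the gap from the HOMO of partner B to the LUMO of partner A at B3LYP-D3(BJ)/def2-SVP, 4.3 eV, are about the same.

The energies remain, and their convention needs stating: unless something else is named, an energy here is an electronic energy at ωB97M-V/def2-TZVP on geometries from B3LYP-D3(BJ)/def2-SVP in the gas phase, and a barrier is counted from the separated molecules. The step as a whole comes to a reaction energy in electronic energy between the separate, relaxed molecules of the two sides at ωB97M-V/def2-TZVP//B3LYP-D3(BJ)/def2-SVP in the gas phase that comes to -37.1 kcal/mol. The cost of reaching the saddle-point shapes is split unevenly between the two molecules: the electronic distortion energy of partner A at B3LYP-D3(BJ)/def2-SVP in the gas phase, 5.2 kcal/mol, is smaller than that of partner B, 15.5 kcal/mol. Set against this stands an electronic interaction energy of -13.8 kcal/mol between the two distorted partners at the transition state at B3LYP-D3(BJ)/def2-SVP in the gas phase. One computed figure for the climb is a barrier in electronic energy above the separated molecules at B3LYP-D3(BJ)/def2-SVP in the gas phase that comes to 7.0 kcal/mol. The calculation then gives a barrier in electronic energy above the separated molecules at ωB97M-V/def2-TZVP//B3LYP-D3(BJ)/def2-SVP in the gas phase that comes to 11.4 kcal/mol. The blind forecast of 29.0 kcal/mol for the barrier in electronic energy above the separated molecules at ωB97M-V/def2-TZVP//B3LYP-D3(BJ)/def2-SVP in the gas phase was 17.6 kcal/mol too high.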